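Question: how high is the barrier of `c1ccc([C:1]2=[CH:8][CH:3]=[CH:7]C2)cc1.FC(F)[CH:6]=[O:2]>>FC(F)[C@H:6]1[C@H:7]2C[C@:1](c3ccccc3)([CH:8]=[CH:3]2)[O:2]1` at each of six levels of theory on one set of geometries, and how far does each single point stand from the level of those geometries?

The ring of atoms in which the bonds change at the saddle point has six members: C1, C8, C3, C7, C6 and O2. The step drawn here, read from left to right, is a hetero-Diels-Alder reaction of a diene with a heterodienophile. In `[CH:3]1=[CH:7]C[C:1](c2ccccc2)=[CH:8]1` a five-membered carbon ring carries the phenyl group on C1; double bonds join C1 to C8 and C3 to C7, and a methylene carbon links C7 back to C1. In `[O:2]=[CH:6]C(F)F` C6 carries the difluoromethyl group and is double-bonded to O2. Two bonds form, C7-C6 and C1-O2. C6-O2 drops to a single bond, C7-C3 and C8-C1 drop to single bonds, and C3-C8 rises to a double bond. The transition state is exo, with the difluoromethyl group as the reference group.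

The saddle point and the minima on both sides were optimised at B3LYP-D3(BJ)/def2-SVP, and every other level is a single point on those geometries. What barrier does each level give? What energy separates the two sides? By how much does each single point shift the barrier?

Unless the sentence names something else, read every energy as electronic energy at B3LYP-D3(BJ)/def2-SVP in the gas phase and every barrier as measured from the separated molecules. For the geometry's own level, the calculation gives a 9.2 kcal/mol barrier in electronic energy above the separated molecules at B3LYP-D3(BJ)/def2-SVP in the gas phase. The first single point returns a 12.7 kcal/mol barrier in electronic energy above the separated molecules at B3LYP-D3(BJ)/def2-TZVP//B3LYP-D3(BJ)/def2-SVP in the gas phase. A second functional enters next, in two basis sets. Its first single point yields a 10.7 kcal/mol barrier in electronic energy above the separated molecules at M06-2X/6-31G(d)//B3LYP-D3(BJ)/def2-SVP in the gas phase. Its second yields a 14.2 kcal/mol barrier in electronic energy above the separated molecules at M06-2X/def2-TZVP//B3LYP-D3(BJ)/def2-SVP in the gas phase. A third functional, in the basis set of the geometry, stands at a 6.6 kcal/mol barrier in electronic energy above the separated molecules at PBE0-D3(BJ)/def2-SVP//B3LYP-D3(BJ)/def2-SVP in the gas phase. The last single point, with a fourth functional, delivers a 15.0 kcal/mol barrier in electronic energy above the separated molecules at ωB97X-D/def2-TZVP//B3LYP-D3(BJ)/def2-SVP in the gas phase.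

Now the far end of the path, in the order already taken. The geometry's own level places the two sides at a reaction energy of -14.8 kcal/mol in electronic energy between the separate, relaxed molecules of the two sides at B3LYP-D3(BJ)/def2-SVP in the gas phase. The first single point returns a reaction energy of -7.0 kcal/mol in electronic energy between the separate, relaxed molecules of the two sides at B3LYP-D3(BJ)/def2-TZVP//B3LYP-D3(BJ)/def2-SVP in the gas phase. For the second functional, the first basis set yields a reaction energy of -22.6 kcal/mol in electronic energy between the separate, relaxed molecules of the two sides at M06-2X/6-31G(d)//B3LYP-D3(BJ)/def2-SVP in the gas phase. Its second basis set yields a reaction energy of -16.0 kcal/mol in electronic energy between the separate, relaxed molecules of the two sides at M06-2X/def2-TZVP//B3LYP-D3(BJ)/def2-SVP in the gas phase. The third functional stands at a reaction energy of -23.5 kcal/mol in electronic energy between the separate, relaxed molecules of the two sides at PBE0-D3(BJ)/def2-SVP//B3LYP-D3(BJ)/def2-SVP in the gas phase. The fourth delivers a reaction energy of -13.5 kcal/mol in electronic energy between the separate, relaxed molecules of the two sides at ωB97X-D/def2-TZVP//B3LYP-D3(BJ)/def2-SVP in the gas phase.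

What remains is the shift of each barrier against the geometry's own level, level by level. For the first single point, set against B3LYP-D3(BJ)/def2-SVP, B3LYP-D3(BJ)/def2-TZVP//B3LYP-D3(BJ)/def2-SVP raises the barrier, counted from the separated molecules, by 3.5 kcal/mol; both barriers are in electronic energy in the gas phase. For the second functional in its first basis set, set against B3LYP-D3(BJ)/def2-SVP, M06-2X/6-31G(d)//B3LYP-D3(BJ)/def2-SVP raises the barrier, counted from the separated molecules, by 1.5 kcal/mol; both barriers are in electronic energy in the gas phase. In its second basis set, set against B3LYP-D3(BJ)/def2-SVP, M06-2X/def2-TZVP//B3LYP-D3(BJ)/def2-SVP raises the barrier, counted from the separated molecules, by 5.0 kcal/mol; both barriers are in electronic energy in the gas phase. For the third functional, set against B3LYP-D3(BJ)/def2-SVP, PBE0-D3(BJ)/def2-SVP//B3LYP-D3(BJ)/def2-SVP lowers the barrier, counted from the separated molecules, by 2.6 kcal/mol; both barriers are in electronic energy in the gas phase. For the fourth, set against B3LYP-D3(BJ)/def2-SVP, ωB97X-D/def2-TZVP//B3LYP-D3(BJ)/def2-SVP raises the barrier, counted from the separated molecules, by 5.8 kcal/mol; both barriers are in electronic energy in the gas phase.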